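`N/[C:2](O)=[CH:5]\[C:9](=O)[CH3:6]`

Start with a ring of four atoms: C2, C5, C9 and C6. All the bonds that change in this step are edges of that ring at the transition state, and you can find them in the reaction as drawn, `N/[C:2](O)=[CH:5]\[C:9](=O)[CH3:6]>>N[C:2](O)([CH:5]=[C:9]=O)[CH3:6]`.

Read the left side with me. C2 carries an amino group and a hydroxyl group and is doubly bonded to C5. C5 is joined to C9, the carbonyl carbon, and C9 carries the methyl group, whose carbon is C6. Now the right side. C6 is bonded to C2, which holds the amino group, the hydroxyl group, the methyl group and C5, all by single bonds. C9 has double bonds to C5 and to its oxygen.

So what has to happen? The C6-C2 bond forms. The C6-C9 bond breaks. C9-C5 rises to a double bond, and C2-C5 drops to a single bond. You can say it in one line: the methyl group travels from C9 to C2.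

That leaves several things open, and I want you to hold on to them. Where on the path does the transition state lie? How high is it? Where does each of the two bonds on C6 reach the midpoint of its change? And does the path run in one stage or in several?

We need two conventions for the walk. Barriers are counted from the minimum at the reactant end of the path; unless something else is named they are given in electronic energy, in the gas phase, at B3LYP-D3(BJ)/def2-SVP. As for the bonds, the charges are IAO charges and the bond orders are of Wiberg's kind, in the IAO basis.

Now follow C6 along the path, and keep both of its distances in view, the one to C2 and the one to C9. At 2% of the stretch of the path in which the bonds change the electronic energy at B3LYP-D3(BJ)/def2-SVP in the gas phase is 49.8 kcal/mol above the minimum at the reactant end of the path, with C6-C2 at 2.50 Å (bond order 0.01), C6-C9 at 1.67 Å (0.88).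

Turn next to the midpoints you were asked to look for. C6-C2 reaches half of its change at 56% of the stretch of the path in which the bonds change, and C6-C9 reaches half of its change at 38% of that stretch.

Now the transition state. Where does it lie? The transition state lies at 44% of that stretch, and judged by how far the bond changes have come, the transition state is central. How high is it? The calculation puts the climb at a 69.7 kcal/mol barrier in electronic energy above the minimum at the reactant end of the path at B3LYP-D3(BJ)/def2-SVP in the gas phase. Beside it stands a 70.8 kcal/mol barrier in electronic energy above the minimum at the reactant end of the path at ωB97M-V/def2-TZVP//B3LYP-D3(BJ)/def2-SVP in the gas phase. One stage or several? The path runs in one stage.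

Look at C6 once more, and read off both of its distances again. At 48% of the stretch of the path in which the bonds change the electronic energy at B3LYP-D3(BJ)/def2-SVP in the gas phase is 69.3 kcal/mol above the minimum at the reactant end of the path, with C6-C2 at 2.20 Å (bond order 0.39), C6-C9 at 2.09 Å (0.35).

The point at 48% of that stretch is not the path's end: its energy stands 54.9 kcal/mol above the minimum at the product end of the path. The calculation gives a reaction energy of 14.4 kcal/mol in electronic energy between the minima at the two ends of the path at B3LYP-D3(BJ)/def2-SVP in the gas phase.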